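The forecaster had the two structures, the bonds that change, the level and the medium in front of it, and it could see no number from the calculation. The reaction as drawn is `C[c:3]1[n:10][cH:6][cH:9][n:1][n:11]1.CC(C)(C)[CH:5]=[CH2:7]>>CC(C)(C)[C@@H:5]1[C@H:9]2[CH:6]=[N:10][C@:3](C)([N:11]=[N:1]2)[CH2:7]1`. The step drawn here, read from left to right, is a Diels-Alder reaction of an azine with an alkene. Partner A is `C[c:3]1[n:10][cH:6][cH:9][n:1][n:11]1`, which bears N1, C3, C6, C9, N10 and N11, and partner B is `[CH2:7]=[CH:5]C(C)(C)C`, which bears C5 and C7. Partner A is a six-membered ring of three carbons and three nitrogens. C3 carries the methyl group and stands between N10 and N11. C9 is bonded to C6 and N1. In partner B, C5 carries the tert-butyl group and C7 is the unsubstituted end of the double bond. Two bonds must form, C3-C7 and C9-C5, so the alkene bridges the ring from C3 across to C9. In the product, C3 and C9 are joined by three bridges: N11 and N1, N10 and C6, and C7 and C5.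

The forecaster reasoned that C3 between its two nitrogens would be the most electrophilic end of the ring, and that C9 next to only one nitrogen would be less so. It expected the nucleophilic character of the alkene to gather at C7. The tert-butyl group on C5 should hinder approach at that carbon. It expected C3-C7 to be the shorter of the two forming bonds at the transition state and C9-C5 to stay stretched. The tert-butyl group would then be kept away from the ring until late.

For the barrier, the forecaster argued that an alkene with only alkyl groups would be a modest match for the ring. The ring should also have to give up its stabilisation on the way to the bicyclic adduct. The tert-butyl group should add a further cost at the forming C9-C5 bond. The forecaster pictured both forming bonds still beyond product distance and the ring only partly pyramidalized. It concluded that the transition state would be central.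

Now to the calculated path, starting with the forming bonds. The optimised transition state has a C3-C7 distance of 2.08 Å at the transition state. The forecast of 2.15 Å for C3-C7 is 0.07 Å longer than the calculated value and counts as a hit. Across the ring, the same structure shows a C9-C5 distance of 2.17 Å. The forecast of 2.45 Å for C9-C5 is 0.28 Å longer than the calculated value. The path ends at a C3-C7 distance of 1.56 Å at the product end of the path and a C9-C5 distance of 1.57 Å. Along the path the bonds change in one stage.

How far have the bonds come at the saddle point? The bond orders are of Wiberg's kind, in the IAO basis and the charges are IAO charges, at B3LYP-D3(BJ)/def2-SVP. The product as drawn has double bonds at N11-N1 and N10-C6. In the calculation the transition state has a bond order of 1.63 for N11-N1 at the transition state and a bond order of 1.65 for N10-C6. The alkene bond C7-C5 stands at a bond order of 1.45 for C7-C5. For the two new bonds, the bond order of C3-C7 at the transition state, 0.43, and that of C9-C5, 0.39, are about the same. C3-C7 has made 46% of its change in bond order at the transition state, and C9-C5 has made 42% of its change in bond order. On average the two forming bonds stand at 44% of their change in bond order, and the computed structure has a synchronicity of 0.95 at the transition state. The blind forecast that the transition state would be central holds: the transition state is central.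

That leaves the energy of the step. What follows is free energy (low modes after Grimme, 1 atm) at ωB97M-V/def2-TZVP on geometries from B3LYP-D3(BJ)/def2-SVP in the gas phase wherever nothing else is named, with each barrier counted from the complex of the two partners. Over the whole step the calculation arrives at a reaction energy of -6.8 kcal/mol in free energy (low modes after Grimme, 1 atm) between the minima at the two ends of the path at ωB97M-V/def2-TZVP//B3LYP-D3(BJ)/def2-SVP in the gas phase. On the orbital side, the gap from the HOMO of partner A to the LUMO of partner B at B3LYP-D3(BJ)/def2-SVP, 6.8 eV, is larger than the gap from the HOMO of partner B to the LUMO of partner A at B3LYP-D3(BJ)/def2-SVP, 4.9 eV. Bending the two molecules into their transition-state shapes has its price: the electronic distortion energy of partner A at B3LYP-D3(BJ)/def2-SVP in the gas phase, 25.4 kcal/mol, is larger than that of partner B, 14.5 kcal/mol. Against that price stands an electronic interaction energy of -22.3 kcal/mol between the two distorted partners at the transition state at B3LYP-D3(BJ)/def2-SVP in the gas phase. The computed path also has a barrier of 17.5 kcal/mol in electronic energy above the separated molecules at B3LYP-D3(BJ)/def2-SVP in the gas phase. Last comes a barrier of 29.2 kcal/mol in free energy (low modes after Grimme, 1 atm) above the complex of the two partners at ωB97M-V/def2-TZVP//B3LYP-D3(BJ)/def2-SVP in the gas phase. The blind forecast of 30.0 kcal/mol for the barrier in free energy (low modes after Grimme, 1 atm) above the complex of the two partners at ωB97M-V/def2-TZVP//B3LYP-D3(BJ)/def2-SVP in the gas phase lies 0.8 kcal/mol over the calculated value and counts as a hit.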